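In `N#CC[N:6]=[N+:5]=[N-:2].CNC(=O)[CH:1]=[CH2:7]>>CNC(=O)[C@H:1]1[N:6](CC#N)[N:5]=[N:2][CH2:7]1` the bonds to be made are N6-C1 and N2-C7, and no bond has to be cut outright. N6-N5 drops to a single bond, and C1-C7 drops to a single bond. Between N5 and N2 the drawing shows a double bond on both sides of the arrow. One partner is the organic azide `N#CC[N:6]=[N+:5]=[N-:2]`, a chain of three nitrogens with a cyanomethyl group on its end nitrogen. The other is the alkene `[CH2:7]=[CH:1]C(=O)NC`, the methylamide of acrylic acid. The product is `CNC(=O)[C@@H:1]1[CH2:7][N:2]=[N:5][N:6]1CC#N`, whose ring is made of C1, N6, N5, N2 and C7, five atoms in all.

As drawn, from left to right, this step is a 1,3-dipolar cycloaddition of an azide to an alkene.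

Walk along the azide. N6 is the nitrogen that carries the cyanomethyl group, and it has no formal charge as drawn. A methylene stands between N6 and the cyano carbon. N5 is the middle nitrogen, with a formal positive charge. N2 is the outer end, with a formal negative charge and no substituent.

Now the alkene. C1 carries one hydrogen and the amide group, whose carbonyl carbon is bonded straight to C1. The amide nitrogen holds one hydrogen and a methyl group. C7 is the terminal methylene, with two hydrogens and no substituent.

As drawn, the pairing joins the substituted end of one partner to the substituted end of the other: N6, with its cyanomethyl group, bonds to C1, with its amide, and bare N2 bonds to bare C7. In the product, N6 is a ring nitrogen bonded to C1, to N5 and to the methylene of the cyanomethyl group. C7 is a ring methylene between C1 and N2. C1 keeps its hydrogen and its amide group, and the product is drawn with a defined configuration at that carbon.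

At the saddle point the reacting atoms form a ring of five atoms, and the calculation has the amide carbonyl group s-trans to the reacting C1-C7 double bond. The path was followed from there down to both ends. How far along it do N6-C1 and N2-C7 stand at the saddle point?

A bond's progress is the share made of its change in Wiberg bond order from end to end of the path; the energies, electronic, in the gas phase, at B3LYP-D3(BJ)/def2-SVP, count from the complex of the two partners. 17.1 kcal/mol up to the saddle point, -21.1 kcal/mol from end to end of the path. The saddle point in numbers: N6-C1 2.16 Å (bond order 0.31) and N2-C7 2.11 Å (bond order 0.39). There the two forming bonds have come 36% of their way on the mean; in its class, 434 steps computed alike, the median is 35% and eight of ten lie between 26% and 39%: this step lies inside that span. Halved at the median of their reaction energies, -21.0 kcal/mol, these steps show a median of 34% at the saddle points of the more downhill half and of 37% in the other half: in this class the bonds have come less far at the saddle points of the more downhill steps; this step is of the more downhill half. Beside two other classes computed alike, from the most downhill on, each with its median reaction energy and the median of how far the bonds have come at its saddle points: a 1,3-dipolar cycloaddition of an azomethine ylide to an alkyne, 123 steps: -67.2 kcal/mol, 21%; this step's class, 434 steps: -21.0 kcal/mol, 35%; a [1,7]-sigmatropic hydrogen shift, 67 steps: -3.7 kcal/mol, 49%. On a next step of this step's class allow for 9 points to either side of the class's median: eight of ten or more of its steps lie within that; less far the more downhill that next step is.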